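Student: For the step `N#C[C:1]1=[CH:2][CH:3]=[CH:7]C1.C[CH:9]=[O:5]>>C[C@@H:9]1[C@@H:7]2C[C@@:1](C#N)([CH:2]=[CH:3]2)[O:5]1`, how high is the barrier, and how far does that number depend on the kind of calculation?

Tutor: Let us begin with what the drawing shows at the reacting atoms. In `N#C[C:1]1=[CH:2][CH:3]=[CH:7]C1`, a cyano group sits directly on C1, which is also joined by a double bond to C2 and by a single bond to the unlabelled methylene carbon of the five-membered ring. C7, at the other end of the diene, carries one hydrogen and is bonded to that same methylene carbon. C2 and C3 each carry one hydrogen. In `C[CH:9]=[O:5]`, the carbonyl carbon C9 bears a methyl group and a hydrogen, and O5 is the carbonyl oxygen.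

The step drawn here, read from left to right, is a hetero-Diels-Alder reaction of a diene with a heterodienophile.

Two bonds form in this step. C7-C9 forms between one end of the diene and the carbonyl carbon, and C1-O5 forms between the cyano-bearing end and the carbonyl oxygen. C9-O5 drops to a single bond. C2-C1 drops to a single bond, C7-C3 drops to a single bond, and C3-C2 rises to a double bond. At the saddle point the reacting atoms form a ring of six atoms, and the transition state is exo. In the product `C[C@H:9]1[O:5][C@:1]2(C#N)[CH:2]=[CH:3][C@H:7]1C2`, the methylene carbon bridges C1 and C7 across a new ring that holds O5 and C9. C1 now bears the cyano group and O5, and C7 bears C9.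

Both barriers are electronic energies in the gas phase, counted from the separated molecules, on geometries from B3LYP-D3(BJ)/def2-SVP. This step's barrier reads 23.4 kcal/mol at B3LYP-D3(BJ)/def2-SVP and 26.3 kcal/mol at ωB97M-V/def2-TZVP, a move by +2.9 kcal/mol. For that change the class's median is +5.2 kcal/mol over 638 steps computed alike; eight of ten lie between +1.3 kcal/mol and +9.4 kcal/mol; this step lies inside that span. A next step of this class computed alike: its barrier at B3LYP-D3(BJ)/def2-SVP plus the class's median, give or take 4.2 kcal/mol, is what to expect at ωB97M-V/def2-TZVP: it held in eight of ten or more of these steps. Tried on this step: 28.6 kcal/mol expected, 26.3 kcal/mol found at ωB97M-V/def2-TZVP: off by 2.3 kcal/mol, inside the allowance.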